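`Clc1ccc([CH:2]=[N+:8]=[N-:1])cc1.c1coc([C:6]#[CH:9])n1`

What does replacing the oxazol-2-yl group on C6 by a cyanomethyl group do to the barrier of this diazo-alkyne cycloaddition and to its transition state?

In `Clc1ccc([CH:2]=[N+:8]=[N-:1])cc1.c1coc([C:6]#[CH:9])n1>>Clc1ccc([C@@H:2]2[N:8]=[N:1][CH:9]=[C:6]2c2ncco2)cc1` the diazo carbon C2 carries a hydrogen and a chlorophenyl group, the alkyne carbon C6 carries the oxazol-2-yl ring, and the terminal alkyne carbon C9 carries a hydrogen. The bonds C2-C6 and N1-C9 form, C2-N8 drops to a single bond, C6-C9 drops from a triple to a double bond, and a ring of five atoms closes. The cyanomethyl member is `Clc1ccc([CH:2]=[N+:8]=[N-:1])cc1.N#CC[C:6]#[CH:9]>>N#CC[C:6]1=[CH:9][N:1]=[N:8][C@@H:2]1c1ccc(Cl)cc1`, with the diazo partner unchanged. The change sits on C6, an atom that forms a new bond: the ring there gives way to a methylene carrying the cyano group.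

From the structures one would expect the barrier to depend mainly on how low the empty orbital of the alkyne would lie. The forecaster reasoned that the cyano group would pull electron density only inductively across the methylene. The forecaster judged that this alkyne would behave nearly like a simple alkyl-substituted acetylene. The forecaster expected the oxazol-2-yl ring to conjugate directly with the triple bond and to lower that empty orbital markedly. It reasoned that the ring should also accept electron density flowing in from the diazo carbon. The forecaster concluded that the oxazol-2-yl member would have the lower barrier, and it guessed a size for the gap.

Unless the sentence names something else, read every energy as electronic energy at ωB97M-V/def2-TZVP on geometries from B3LYP-D3(BJ)/def2-SVP in the gas phase and every barrier as measured from the separated molecules. The blind forecast that the oxazol-2-yl member would have the lower barrier holds: the barrier in electronic energy above the separated molecules at ωB97M-V/def2-TZVP//B3LYP-D3(BJ)/def2-SVP in the gas phase for the cyanomethyl member, 12.7 kcal/mol, is higher than that for the oxazol-2-yl member, 10.8 kcal/mol. As for the size of the gap, the blind forecast of 2.5 kcal/mol for the gap by which the oxazol-2-yl member would lie below the other, both barriers taken in electronic energy above the separated molecules at ωB97M-V/def2-TZVP//B3LYP-D3(BJ)/def2-SVP in the gas phase, came out 0.6 kcal/mol too large, which counts as a hit. In the calculation, the barrier in electronic energy above the separated molecules at ωB97M-V/def2-TZVP//B3LYP-D3(BJ)/def2-SVP in the gas phase of the cyanomethyl member lies 1.9 kcal/mol above that of the oxazol-2-yl member.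

Now to the two transition states. The charges are IAO charges and the bond orders are of Wiberg's kind, in the IAO basis, at B3LYP-D3(BJ)/def2-SVP. The transition state is early in both members. The group stands on C6, an atom of the bond C2-C6. The bonds to ask about are C2-C6 and N1-C9, with the diazo atoms C2 and N1 beside them. The two members are about the same in the share of its change in bond order that C2-C6 has made, the share of its change in bond order that N1-C9 has made, the charge on C2 and the charge on N1, all at the transition state.

The charges on the two alkyne carbons remain. The optimised structures have -0.09 e on C6 at the transition state of the oxazol-2-yl member, set beside -0.07 e on C6 at the transition state of the cyanomethyl member. For the other alkyne carbon, the charge on C9 at the transition state of the cyanomethyl member, -0.23 e, is more negative than that at the transition state of the oxazol-2-yl member, -0.20 e.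

The step ends at the ring products `Clc1ccc([C@@H]2N=NC=C2c2ncco2)cc1` and `N#CCC1=CN=N[C@@H]1c1ccc(Cl)cc1`, and the reaction energy in electronic energy between the separate, relaxed molecules of the two sides at ωB97M-V/def2-TZVP//B3LYP-D3(BJ)/def2-SVP in the gas phase for the cyanomethyl member, -55.3 kcal/mol, is higher than that for the oxazol-2-yl member, -57.8 kcal/mol. For a second reading of the two barriers, the barrier in electronic energy above the separated molecules at B3LYP-D3(BJ)/def2-SVP in the gas phase for the cyanomethyl member, 9.1 kcal/mol, is higher than that for the oxazol-2-yl member, 7.3 kcal/mol.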